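`[CH2:1]=[N+:4]=[N-:6].C[C:9]1=[CH:2]C1`

Five atoms make up the ring at the saddle point where the bonds change: C1, N4 and N6 from `[CH2:1]=[N+:4]=[N-:6]`, and C2 and C9 from `C[C:9]1=[CH:2]C1`. C1 is the methylene end of the three-atom chain and N6 is its terminal nitrogen. C2 and C9 are the two carbons of the double bond inside the three-membered ring, and C9 carries the methyl group. The whole step reads `[CH2:1]=[N+:4]=[N-:6].C[C:9]1=[CH:2]C1>>C[C@@:9]12C[C@@H:2]1[CH2:1][N:4]=[N:6]2`. Two bonds form: C1-C2 is a new bond, and N6-C9 is a new bond. C1-N4 drops to a single bond, and so does C2-C9. The three-membered carbon ring stays in place, so the product `C[C@@:9]12C[C@@H:2]1[CH2:1][N:4]=[N:6]2` has two fused rings that share the C2-C9 edge, with a nitrogen-nitrogen double bond in the new one.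

As someone who makes compounds and reads barriers out of papers, I want to know what the quoted number depends on. How high is the climb from the two separate molecules? How does that number differ when the energy is taken at another level on the same set of optimised structures, the saddle point and the minima on both sides? A word on conventions comes in here: what follows is electronic energy at B3LYP-D3(BJ)/def2-SVP in the gas phase wherever nothing else is named, with each barrier counted from the separated molecules. The geometries were found at that same level, and every other level is a single point on them.

The shifts come next, taken level by level. Set against B3LYP-D3(BJ)/def2-SVP, PBE0-D3(BJ)/def2-SVP//B3LYP-D3(BJ)/def2-SVP moves the barrier, counted from the separated molecules, by 0.6 kcal/mol, which counts as about the same, both in electronic energy in the gas phase. With the same name and the second basis set, set against B3LYP-D3(BJ)/def2-SVP, PBE0-D3(BJ)/def2-TZVP//B3LYP-D3(BJ)/def2-SVP raises the barrier, counted from the separated molecules, by 1.1 kcal/mol, both in electronic energy in the gas phase. Then, set against B3LYP-D3(BJ)/def2-SVP, ωB97M-V/def2-TZVP//B3LYP-D3(BJ)/def2-SVP raises the barrier, counted from the separated molecules, by 3.3 kcal/mol, both in electronic energy in the gas phase. For the remaining level, set against B3LYP-D3(BJ)/def2-SVP, ωB97X-D/def2-SVP//B3LYP-D3(BJ)/def2-SVP raises the barrier, counted from the separated molecules, by 2.7 kcal/mol, both in electronic energy in the gas phase.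

Now the barriers themselves, in that order: on the geometries optimised at B3LYP-D3(BJ)/def2-SVP, the saddle point's and those of the minima on both sides, the barrier in electronic energy above the separated molecules in the gas phase comes to 8.6 kcal/mol at B3LYP-D3(BJ)/def2-SVP, 8.0 kcal/mol at PBE0-D3(BJ)/def2-SVP, 9.7 kcal/mol at PBE0-D3(BJ)/def2-TZVP, 11.9 kcal/mol at ωB97M-V/def2-TZVP and 11.3 kcal/mol at ωB97X-D/def2-SVP.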